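Notes to self on the hydrogen shift in `[H]/[N:1]=[C:8](\C#N)[NH:5][CH2:4]C`.

The ring in which everything happens has five atoms: H4, C4, N5, C8 and N1. Walk round it in the labelled reactant `[H]/[N:1]=[C:8](\C#N)[NH:5][CH2:4]C`. H4 sits on C4, the methylene carbon of the ethyl group. C4 is bonded to N5, the amine nitrogen. N5 is bonded to C8, the carbon that also carries the cyano group. C8 is double-bonded to the imine nitrogen N1. The gap between N1 and H4 is what the ring has to close.

The product is `C[CH-:4][NH+:5]=[C:8](C#N)[NH2:1]`. Reading the two drawings side by side: N1-H4 forms and C4-H4 breaks. N1 ends as an amino nitrogen with two hydrogens. C4 is drawn with a negative formal charge and N5 with a positive one, and the double bond is now drawn between N5 and C8. The methyl group on C4 and the cyano group on C8 are the same in both drawings.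

Questions to carry along the path. How many stages does the transfer have? Where in the stretch of bond changes does the transition state lie? At that point, how do the old and the new bond to H4 compare? How high is the barrier?

Conventions before any numbers, so I do not mix things up when I reread this: the bond orders are of Wiberg's kind, in the IAO basis and the charges are IAO charges. Also, unless something else is named, an energy here is an electronic energy at B3LYP-D3(BJ)/def2-SVP in the gas phase, and a barrier is counted from the minimum at the reactant end of the path.

Overall shape to begin with: the path has a single stage.

Now walk from the reactant end. The thing to look at is H4 and its two partners, meaning its distance to C4 and its distance to N1. The calculation gives a point near the start of the stretch: at 3% of the stretch of the path in which the bonds change the electronic energy at B3LYP-D3(BJ)/def2-SVP in the gas phase is 11.5 kcal/mol above the minimum at the reactant end of the path, with N1-H4 at 1.85 Å (bond order 0.06), C4-H4 at 1.11 Å (0.87).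

Next, where does each of the two bonds to H4 pass its midpoint? According to the calculation, C4-H4 reaches half of its change at 36% of the stretch of the path in which the bonds change, and N1-H4 reaches half of its change at 37% of that stretch.

Then the top of the path. The calculation finds that the transition state comes at 43% of that stretch. For the two bonds to H4 there, at the transition state, C4-H4 and N1-H4 are about equally far along. As to its character, judged by how far the bond changes have come, the transition state is late.

One more stop, beyond the top, again watching which nitrogen or carbon holds H4. The calculation gives the following for the same pair of distances: at 51% of the stretch of the path in which the bonds change the electronic energy at B3LYP-D3(BJ)/def2-SVP in the gas phase is 43.0 kcal/mol above the minimum at the reactant end of the path, with N1-H4 at 1.12 Å (bond order 0.69), C4-H4 at 1.73 Å (0.21).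

That leaves the height. For the path itself the calculation gives a barrier of 44.1 kcal/mol in electronic energy above the minimum at the reactant end of the path at B3LYP-D3(BJ)/def2-SVP in the gas phase. On the same geometries the second calculation gives a barrier of 50.3 kcal/mol in electronic energy above the minimum at the reactant end of the path at ωB97M-V/def2-TZVP//B3LYP-D3(BJ)/def2-SVP in the gas phase.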